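In `C[Si](C)(C)O/[CH:3]=[CH:2]\[CH2:1][N:5]=[N+:8]=[N-:4]>>C[Si](C)(C)O[C@H:3]([CH:2]=[CH2:1])[N:4]=[N+:8]=[N-:5]` the bond to be made is N4-C3 and the bond to be broken is N5-C1.

The step drawn here, read from left to right, is a [3,3]-sigmatropic shift of an allylic azide (Winstein rearrangement).

What is the molecule on the left? It is a silyl enol ether built on a three-carbon chain. A trimethylsilyl group sits on an oxygen, and that oxygen is bonded to C3. C3 and C2 are the two alkene carbons, each with one hydrogen, and the oxygen and C1 stand cis across their double bond as drawn. C1 is a methylene carbon that carries the azide group through N5.

How is that azide group drawn? N8 is its central nitrogen, with the positive formal charge, and N4 is its terminal nitrogen, with the negative formal charge.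

What is the molecule on the right? It is a silyl ether in which C3 carries four different partners: a hydrogen, the silyloxy oxygen, N4 and C2. C3 is a stereocentre as drawn. The azide group now has N5 as its terminal nitrogen, with the negative formal charge.

What becomes of the carbon chain? C1-C2 rises to a double bond, with C1 as a methylene end, and C2-C3 drops to a single bond, which leaves a vinyl group on C3.

All energies are electronic energies in the gas phase; both levels are run on one set of geometries, from B3LYP-D3(BJ)/def2-SVP; by reaction energy is meant the difference between the reactant and the product, each at its lowest located minimum.

For this step the calculation gives a reaction energy of 1.5 kcal/mol at B3LYP-D3(BJ)/def2-SVP and of -0.9 kcal/mol at ωB97M-V/def2-TZVP; that is a shift of -2.4 kcal/mol; the reaction energy's sign turns between the two levels.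

In this class, with 108 steps counted, the shift has its median at -1.6 kcal/mol; -2.5 kcal/mol to -0.5 kcal/mol holds eight of ten; among those counted, this step lies inside that span.

As to a further step of the class, the reaction energy at ωB97M-V/def2-TZVP is estimated as the one at B3LYP-D3(BJ)/def2-SVP less 1.6 kcal/mol, with a margin of 1.1 kcal/mol (how far that span reaches from its median); it is the shift's spread that the margin measures: how near either level comes to the true value is another matter.

For this step the rule yields 1.5 kcal/mol less 1.6 kcal/mol, that is -0.1 kcal/mol; the value computed at ωB97M-V/def2-TZVP is -0.9 kcal/mol; the two values lie 0.8 kcal/mol apart, inside the margin.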